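In `C[N:2]([C:7](OCC#N)=[O:9])[Si:1](C)(C)C>>C/[N:2]=[C:7](\OCC#N)[O:9][Si:1](C)(C)C`, the bond Si1-O9 has to be made and the bond Si1-N2 has to be broken. The step drawn here, read from left to right, is a 1,3-shift of a silyl group from nitrogen to oxygen.

What is the starting molecule? It is a neutral, open-chain carbamate, `C[N:2]([C:7](=[O:9])OCC#N)[Si:1](C)(C)C`, with no ring anywhere in it. Its nitrogen, N2, carries three groups: a methyl group, the trimethylsilyl group through Si1, and the carbonyl carbon C7.

What does C7 carry? Besides N2, it bears the carbonyl oxygen O9 through a double bond and a second, unlabelled oxygen through a single bond. That second oxygen holds a cyanomethyl group, a methylene end joined to a cyano group.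

What sits at silicon? Si1 bears three methyl groups beside its bond to N2, and all three stay on it across the arrow. In the reactant, Si1 and O9 have no bond between them: the chain from one to the other runs through N2 and C7.

Which other bonds change? Two of them, both in the same step. N2-C7 rises to a double bond. C7-O9 drops to a single bond. The cyano group, the methylene end and the methyl group on N2 keep their bonds as drawn.

What is new in the product? It is `C/[N:2]=[C:7](\OCC#N)[O:9][Si:1](C)(C)C`, with a new Si1-O9 bond. N2 now bears the methyl group and C7 alone, and O9 bears the trimethylsilyl group. As drawn, the methyl group on N2 and the cyanomethoxy oxygen on C7 lie on the same side of the new double bond.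

Barriers from the reactant at its lowest located minimum, in electronic energy, in the gas phase, on geometries optimised at B3LYP-D3(BJ)/def2-SVP.

At B3LYP/def2-SVP this step's barrier is 24.7 kcal/mol, at B3LYP-D3(BJ)/def2-SVP 26.2 kcal/mol: a move by +1.5 kcal/mol. Eight of ten of the 92 steps of its class computed alike show a move between +0.5 kcal/mol and +1.4 kcal/mol, with a median of +1.0 kcal/mol: this step lies over the upper end of that span. Add the class's median to a barrier at B3LYP/def2-SVP: in eight of ten or more of these steps the sum lay within 0.5 kcal/mol of the barrier at B3LYP-D3(BJ)/def2-SVP; on a next step of the class allow for as much. This step's own sum, 25.7 kcal/mol, misses its barrier at B3LYP-D3(BJ)/def2-SVP by 0.5 kcal/mol: within the allowance; the allowance is the longer of the span's two sides, so a step beyond the span's nearer end can still lie within the allowance; with nothing added the two barriers lie 1.5 kcal/mol apart; this step is one of the 92 steps counted.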